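`C[c:4]1[n:9][n:1][cH:2][n:3][n:8]1.C1CC1[CH:7]=[CH2:10]`

Start with what you can read off the drawing, the groups on the reacting atoms. In the ring, C4 carries a methyl group and C2 carries a hydrogen. In the alkene, C7 carries a cyclopropyl group and C10 is a plain methylene end. Here is the step as drawn: `C[c:4]1[n:9][n:1][cH:2][n:3][n:8]1.C1CC1[CH:7]=[CH2:10]>>C[C@@:4]12[N:9]=[N:1][C@@H:2]([N:3]=[N:8]1)[CH2:10][C@H:7]2C1CC1`.

As drawn, from left to right, this step is a Diels-Alder reaction of an azine with an alkene.

How many atoms are in the ring? Six, and four of them are nitrogen. Follow the labels round and you meet C4, N9, N1, C2, N3 and N8, so the two carbons sit opposite each other, with a pair of nitrogens on either side. Now, which bonds have to change? Two bonds form, C4-C7 and C2-C10, and these tie the two alkene carbons across the ring. The double bond C7-C10 drops to a single bond. In the ring, C4-N8, C4-N9, N3-C2 and N1-C2 drop to single bonds, while N8-N3 and N9-N1 rise to double bonds. C4 keeps its methyl group, C2 keeps its hydrogen, and C7 keeps its cyclopropyl group.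

What could you foresee from this alone? The forecaster expected both new carbon-carbon bonds to form in a single transition state, which would give a path of one stage. The forecaster argued that C10 would be the more nucleophilic end of the alkene, since the cyclopropyl group on C7 should push electron density toward it. The forecaster reasoned that C2 would be the more electrophilic and more accessible ring carbon, and that C2-C10 should therefore change before C4-C7. The forecaster thought that the methyl group would slow the reaction slightly and that the cyclopropyl group would activate the alkene only modestly, and it guessed a barrier height from these two points. The forecaster concluded that two strong new bonds and a clear release of energy should place the transition state central on the path.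

So let us walk along the path, and you need two conventions for that. Unless something else is named, an energy here is an electronic energy at B3LYP-D3(BJ)/def2-SVP in the gas phase, and a barrier is counted from the complex of the two partners. Also, the bond orders are of Wiberg's kind, in the IAO basis.

Where does the transition state lie? In the computed path, the transition state lies at 51% of the stretch of the path in which the bonds change. Keep your eye on the two new carbon-carbon contacts and on the energy at this point. In the calculation, 51% into the stretch of the path in which the bonds change, the electronic energy at B3LYP-D3(BJ)/def2-SVP in the gas phase stands at 16.5 kcal/mol above the complex of the two partners; C4-C7 is 2.29 Å long (bond order 0.30), C2-C10 is 2.04 Å long (0.43).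

How far have the bond changes come by here? The blind forecast that the transition state would be central does not hold: judged by how far the bond changes have come, the transition state is early.

Which of the two new bonds moves first? As for the sequence, the forecast that C2-C10 would change before C4-C7 along the path has the numbers leaning its way: they put C2-C10 ahead, though not by enough on every measure for a firm call.

And how many stages does the path have? The forecast that the path would run in one stage holds: the path has a single stage.

How high is the climb, then? The climb comes out as a 16.5 kcal/mol barrier in electronic energy above the complex of the two partners at B3LYP-D3(BJ)/def2-SVP in the gas phase. Beside it stands an 18.9 kcal/mol barrier in electronic energy above the complex of the two partners at ωB97M-V/def2-TZVP//B3LYP-D3(BJ)/def2-SVP in the gas phase.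

Regarding that height, the blind forecast of 17.0 kcal/mol for the barrier in electronic energy above the complex of the two partners at B3LYP-D3(BJ)/def2-SVP in the gas phase was 0.5 kcal/mol too high, which counts as a hit.

Now cross the saddle and look at the same two contacts once more, together with the energy. Along the computed path, 99% into the stretch of the path in which the bonds change, the electronic energy at B3LYP-D3(BJ)/def2-SVP in the gas phase stands at 9.0 kcal/mol below the complex of the two partners; C4-C7 is 1.75 Å long (bond order 0.83), C2-C10 is 1.58 Å long (0.93).

The point at 99% of that stretch is not the path's end: its energy stands 6.7 kcal/mol above the minimum at the product end of the path. The calculation gives a -15.7 kcal/mol reaction energy in electronic energy between the minima at the two ends of the path at B3LYP-D3(BJ)/def2-SVP in the gas phase. With the geometries unchanged, a better level, ωB97M-V/def2-TZVP, gives this step a reaction energy of -21.1 kcal/mol.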